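`COc1ccc([C:8]#[N+:3][CH2-:6])cc1.CS[C:2]#[CH:9]`

Two bonds have to be made here: C8-C2 forms and C6-C9 forms. None breaks outright as the structures are drawn. The first molecule is `COc1ccc([C:8]#[N+:3][CH2-:6])cc1`, where C8 carries the methoxyphenyl ring and is triply bonded to the positively charged N3, which in turn holds the negatively charged methylene carbon C6. The second is the alkyne `CS[C:2]#[CH:9]`, with the methylthio group on C2 and a hydrogen on C9. C8 and C6 are the two ends of a three-atom unit, and C2 and C9 are neighbours, so joining them closes a five-membered ring. The result is `COc1ccc([C:8]2=[N:3][CH2:6][CH:9]=[C:2]2SC)cc1`. In that drawing C2-C9 and C8-N3 each drop to a double bond, and the methylthio group ends up next to the carbon that bears the aryl ring.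

For anyone planning to use a number from such a study, the practical questions are plain. How high is the climb to the saddle point? And how does that number depend on the level chosen for the energy? The saddle point and the minima on both sides were optimised at B3LYP-D3(BJ)/def2-SVP; every other level is a single point on those geometries.

A word on conventions comes before any energy: barriers are counted from the separated molecules; unless something else is named they are given in electronic energy, in the gas phase, at B3LYP-D3(BJ)/def2-SVP. At the geometry's own level the approach of the two molecules costs a barrier of 1.5 kcal/mol in electronic energy above the separated molecules at B3LYP-D3(BJ)/def2-SVP in the gas phase. Next in the list is a barrier of 8.0 kcal/mol in electronic energy above the separated molecules at B3LYP/def2-SVP//B3LYP-D3(BJ)/def2-SVP in the gas phase. Turning to the other family of levels, the calculation finds a barrier of 4.6 kcal/mol in electronic energy above the separated molecules at ωB97X-D/def2-SVP//B3LYP-D3(BJ)/def2-SVP in the gas phase. With the next basis set the result is a barrier of 5.8 kcal/mol in electronic energy above the separated molecules at ωB97X-D/6-311+G(d,p)//B3LYP-D3(BJ)/def2-SVP in the gas phase. The remaining level yields a barrier of 6.4 kcal/mol in electronic energy above the separated molecules at ωB97X-D/def2-TZVP//B3LYP-D3(BJ)/def2-SVP in the gas phase.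

What does ring closure return? The geometry's own level has a -93.3 kcal/mol reaction energy in electronic energy between the separate, relaxed molecules of the two sides at B3LYP-D3(BJ)/def2-SVP in the gas phase. Then comes a -85.0 kcal/mol reaction energy in electronic energy between the separate, relaxed molecules of the two sides at B3LYP/def2-SVP//B3LYP-D3(BJ)/def2-SVP in the gas phase. The computed value after that is a -100.1 kcal/mol reaction energy in electronic energy between the separate, relaxed molecules of the two sides at ωB97X-D/def2-SVP//B3LYP-D3(BJ)/def2-SVP in the gas phase. Beside it stand a -96.1 kcal/mol reaction energy in electronic energy between the separate, relaxed molecules of the two sides at ωB97X-D/6-311+G(d,p)//B3LYP-D3(BJ)/def2-SVP in the gas phase and a -94.2 kcal/mol reaction energy in electronic energy between the separate, relaxed molecules of the two sides at ωB97X-D/def2-TZVP//B3LYP-D3(BJ)/def2-SVP in the gas phase.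

Now the shifts of the barrier, in the same order of levels. Set against B3LYP-D3(BJ)/def2-SVP, B3LYP/def2-SVP//B3LYP-D3(BJ)/def2-SVP raises the barrier, counted from the separated molecules, by 6.6 kcal/mol, both in electronic energy in the gas phase. Set against B3LYP-D3(BJ)/def2-SVP, ωB97X-D/def2-SVP//B3LYP-D3(BJ)/def2-SVP raises the barrier, counted from the separated molecules, by 3.1 kcal/mol, both in electronic energy in the gas phase. Set against B3LYP-D3(BJ)/def2-SVP, ωB97X-D/6-311+G(d,p)//B3LYP-D3(BJ)/def2-SVP raises the barrier, counted from the separated molecules, by 4.4 kcal/mol, both in electronic energy in the gas phase. Set against B3LYP-D3(BJ)/def2-SVP, ωB97X-D/def2-TZVP//B3LYP-D3(BJ)/def2-SVP raises the barrier, counted from the separated molecules, by 4.9 kcal/mol, both in electronic energy in the gas phase.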